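Let us put the step on the board: `C=[C:6](C)[NH2:8].C[C:9](O)=[C:4](C)C>>C=[C:6](C)[C:9](C)(O)[C:4](C)(C)[NH2:8]`. On the left, C6 carries a methylene end, a methyl group and the amino nitrogen N8. In the partner, C9 carries a methyl group and a hydroxyl group and is double-bonded to C4, which carries two methyl groups. Now the right-hand side. C6 is bonded to C9, N8 sits on C4, and the methylene end is still there, double-bonded to C6. So the amino group has changed carbons. Both C9 and C4 now have four neighbours other than hydrogen: C9 has its methyl group, its hydroxyl group, C6 and C4, and C4 has two methyl groups, C9 and N8.

Let us list the changes. C9-C6 forms, C4-N8 forms, C6-N8 breaks, and C9-C4 drops to a single bond. At the saddle point, the reacting atoms C6, N8, C4 and C9 form a ring of four atoms.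

That saddle point and the minima on both sides were optimised at B3LYP-D3(BJ)/def2-SVP. Every other level on our board is a single-point energy on those geometries. Two questions are open. How high does the saddle point stand above the separated molecules? And how far do the numbers differ from level to level?

For the energies, what follows is electronic energy at B3LYP-D3(BJ)/def2-SVP in the gas phase wherever nothing else is named, with each barrier counted from the separated molecules. Our starting number is a barrier in electronic energy above the separated molecules at B3LYP-D3(BJ)/def2-SVP in the gas phase that comes to 53.4 kcal/mol.

Taking the other levels in turn, we begin with a barrier in electronic energy above the separated molecules at B3LYP/def2-SVP//B3LYP-D3(BJ)/def2-SVP in the gas phase that comes to 63.6 kcal/mol. Next on the board we write a barrier in electronic energy above the separated molecules at M06-2X/def2-TZVP//B3LYP-D3(BJ)/def2-SVP in the gas phase that comes to 61.0 kcal/mol. The third entry is a barrier in electronic energy above the separated molecules at ωB97M-V/def2-TZVP//B3LYP-D3(BJ)/def2-SVP in the gas phase that comes to 58.9 kcal/mol.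

Now we set each of these beside the level of the optimisation, in the same order. Going from B3LYP-D3(BJ)/def2-SVP to B3LYP/def2-SVP//B3LYP-D3(BJ)/def2-SVP, in electronic energy in the gas phase, raises the barrier, counted from the separated molecules, by 10.2 kcal/mol. For the second entry, going from B3LYP-D3(BJ)/def2-SVP to M06-2X/def2-TZVP//B3LYP-D3(BJ)/def2-SVP, in electronic energy in the gas phase, raises the barrier, counted from the separated molecules, by 7.6 kcal/mol. And for the third, going from B3LYP-D3(BJ)/def2-SVP to ωB97M-V/def2-TZVP//B3LYP-D3(BJ)/def2-SVP, in electronic energy in the gas phase, raises the barrier, counted from the separated molecules, by 5.5 kcal/mol.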